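Take the drawings first, since they are the one thing here that needs no trust. The 3-furyl member `C/[N:4]=[C:9](\C)[O:6][c:3]1ccccc1-c1ccoc1` and the propanoyl member `CCC(=O)c1cccc[c:3]1[O:6]/[C:9](C)=[N:4]/C` share one core: a benzene ring bears O6 on C3, O6 is bonded to C9, and C9 carries a methyl group and a double bond to N4, which bears a methyl group of its own. The step carries the ring from O6 over to N4. C3-N4 forms and C3-O6 breaks, while O6-C9 rises to a double bond and C9-N4 drops to a single bond.

What has been changed? Only the group on the ring carbon next to C3: a 3-furyl ring in one member, a propanoyl group in the other. It stands on no atom that gains or loses a bond, but right beside one that does.

What would such a neighbour do? The forecaster pictured N4 attacking C3 while the ring took on added negative charge. The forecaster reasoned that the propanoyl group would spread that charge and would bring the barrier down. It expected the 3-furyl group to give the ring no such help. The forecaster expected the propanoyl member to have the lower barrier, and it guessed a size for the gap.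

Energies are given in electronic energy at ωB97M-V/def2-TZVP//B3LYP-D3(BJ)/def2-SVP in the gas phase, unless something else is named, and a barrier is counted from the reactant at its lowest located minimum. The blind forecast that the propanoyl member would have the lower barrier holds: the barrier in electronic energy above the reactant at its lowest located minimum at ωB97M-V/def2-TZVP//B3LYP-D3(BJ)/def2-SVP in the gas phase for the 3-furyl member, 40.5 kcal/mol, is higher than that for the propanoyl member, 34.4 kcal/mol. As to the size of the gap, the blind forecast of 5.0 kcal/mol for the gap by which the propanoyl member would lie below the other, both barriers taken in electronic energy above the reactant at its lowest located minimum at ωB97M-V/def2-TZVP//B3LYP-D3(BJ)/def2-SVP in the gas phase, came out 1.1 kcal/mol too small, which counts as a hit. The calculation puts it this way: the barrier in electronic energy above the reactant at its lowest located minimum at ωB97M-V/def2-TZVP//B3LYP-D3(BJ)/def2-SVP in the gas phase of the 3-furyl member lies 6.1 kcal/mol above that of the propanoyl member. Does the gap hang on the level of theory? The barrier in electronic energy above the reactant at its lowest located minimum at B3LYP-D3(BJ)/def2-SVP in the gas phase for the 3-furyl member, 40.0 kcal/mol, is higher than that for the propanoyl member, 33.7 kcal/mol.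

A gap between two barriers says nothing yet about the bonds, so the two transition states have to be opened up. The charges are IAO charges and the bond orders are of Wiberg's kind, in the IAO basis, at B3LYP-D3(BJ)/def2-SVP. The group stands next to C3, and C3 carries both the breaking bond and the forming bond. How far has C3-O6 come in each member? The share of its change in bond order that C3-O6 has made at the transition state of the propanoyl member, 29%, is smaller than that at the transition state of the 3-furyl member, 40%. And what of C3-N4 and the atom arriving at C3? The two members are about the same in the share of its change in bond order that C3-N4 has made and the charge on N4, all at the transition state. Within the propanoyl member, C3-N4 is further along than C3-O6 at the transition state of the propanoyl member. Where do the saddle points stand on the path? The transition state is central in both members.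

Where does the step end? The reaction energy in electronic energy between the separate, relaxed molecules of the two sides at ωB97M-V/def2-TZVP//B3LYP-D3(BJ)/def2-SVP in the gas phase for the propanoyl member, -18.9 kcal/mol, is higher than that for the 3-furyl member, -20.0 kcal/mol.

That leaves the two ends of the breaking bond. What charge does each carry? At the ring end, the charge on C3 at the transition state of the propanoyl member, 0.28 e, is more positive than that at the transition state of the 3-furyl member, 0.24 e. At the oxygen end, the charge on O6 at the transition state of the propanoyl member, -0.35 e, is more positive than that at the transition state of the 3-furyl member, -0.40 e. Does the charge on O6 at the transition state go along with the barrier here?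

In this pair the lower barrier in electronic energy above the reactant at its lowest located minimum at ωB97M-V/def2-TZVP//B3LYP-D3(BJ)/def2-SVP in the gas phase goes with the less negative charge on O6 at the transition state.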